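The two partners are `C=CN=C` and `NCC=O`, with the reacting atoms labelled as in `C=[N:6][CH:7]=[CH2:1].NC[CH:4]=[O:9]>>[CH:1]#[CH:7].C=[N:6][CH:4](CN)[OH:9]`. In the first molecule the nitrogen N6 carries a terminal methylene group through a double bond on one side and the vinyl carbon C7 through a single bond on the other. C7 is doubly bonded to C1, and C1 bears the hydrogen H1. In the second molecule the carbonyl carbon C4 is doubly bonded to O9 and carries an aminomethyl group. The products are `[CH:1]#[CH:7]` and `C=[N:6][CH:4]([OH:9])CN`. To get there, C4-N6 forms and O9-H1 forms, while C1-H1 breaks and C7-N6 breaks. C4-O9 drops to a single bond, and the two vinyl carbons are left as the triple-bonded pair of the small product. The atoms H1, C1, C7, N6, C4 and O9 make up a ring of six atoms at the transition state.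

From the structures alone, a forecaster expected a demanding step. The forecaster reasoned that a vinylic bond to hydrogen is strong and that the bond from the vinyl carbon to nitrogen is a stabilised one. It reasoned that the small alkyne is a costly fragment, so that the new bonds in the addition product would repay only part of the outlay. The barrier should therefore be high, and the transition state was expected to be late. The forecaster thought that the attack of nitrogen on the carbonyl carbon and the shift of hydrogen to oxygen would set up the fragmentation. The hydrogen would then reach O9 while C7-N6 was still there, and the cleavage of that bond was expected to finish the reaction. The forecaster concluded that a single barrier would be crossed in two stages, addition with hydrogen relay and then expulsion of the alkyne.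

Two conventions are needed for following the path. For the energies, unless something else is named, an energy here is an electronic energy at B3LYP-D3(BJ)/def2-SVP in the gas phase, and a barrier is counted from the complex of the two partners. For the bonds, the charges are IAO charges and the bond orders are of Wiberg's kind, in the IAO basis.

The place to begin is the reactant end, where the question is how the four bonds that form or break stand: at 1% of the stretch of the path in which the bonds change the electronic energy at B3LYP-D3(BJ)/def2-SVP in the gas phase is 8.8 kcal/mol above the complex of the two partners, with C4-N6 at 2.17 Å (bond order 0.18), O9-H1 at 2.08 Å (0.02), C1-H1 at 1.09 Å (0.92), C7-N6 at 1.39 Å (1.12). The next thing to look at is where H1 sits between C1 and O9, and what the link from C7 to N6 is like at that point of the climb: at 74% of that stretch the energy is 55.2 kcal/mol, with C4-N6 at 1.50 Å (bond order 0.90), O9-H1 at 1.02 Å (0.68), C1-H1 at 1.82 Å (0.19), C7-N6 at 1.74 Å (0.68).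

Where does the top lie? In the calculation, the transition state comes at 83% of the stretch of the path in which the bonds change. As to its position, the blind forecast that the transition state would be late holds: judged by how far the bond changes have come, the transition state is late. There, at the transition state, O9-H1 is further along than C7-N6.

Do the bonds change one after the other? For the new bond to nitrogen and the old one, along the path C4-N6 changes before C7-N6. The transfer of hydrogen against the cleavage: the blind forecast that O9-H1 would change before C7-N6 along the path holds: along the path C7-N6 lags behind O9-H1. The forecast that the path would run in two stages holds: the path runs in two stages through a single transition state, with no minimum between them.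

How high is the climb? The path's own top corresponds to a barrier of 58.7 kcal/mol in electronic energy above the complex of the two partners at B3LYP-D3(BJ)/def2-SVP in the gas phase. A single-point energy on the same geometries yields a barrier of 57.2 kcal/mol in electronic energy above the complex of the two partners at ωB97M-V/def2-TZVP//B3LYP-D3(BJ)/def2-SVP in the gas phase. On the height, the blind forecast of 47.0 kcal/mol for the barrier in electronic energy above the complex of the two partners at B3LYP-D3(BJ)/def2-SVP in the gas phase came out 11.7 kcal/mol too low.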